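Start with what is drawn on the board: `C/[N:4]=[N+:6](\C)[N-:9]C(=O)C(F)(F)F.Cl[C:2]#[CH:8]>>C[N:4]1[N:6](C)[N:9](C(=O)C(F)(F)F)[C:2](Cl)=[CH:8]1`. You see a chain of three nitrogens, N4, N6 and N9, with a methyl group on N4 and another on N6. The formal positive charge sits on N6 and the formal negative charge on N9. The partner, `[CH:8]#[C:2]Cl`, carries its chlorine on C2 and its hydrogen on C8. N4-C8 and N9-C2 form, and a ring of five atoms closes.

What differs between the two members? Only the group on N9: trifluoroacetyl in the drawing above, 2-fluorophenyl in the other member, `C/[N:4]=[N+:6](\C)[N-:9]c1ccccc1F`. That group stands directly on N9, an atom that takes one of the two new bonds.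

What would you expect from the structures alone? The forecaster reasoned that the trifluoroacetyl carbonyl would pull the negative charge away from N9 and make it a much poorer nucleophile toward C2. It argued that this delocalization would be largely given up as N9 bonds to carbon. The forecaster judged that the 2-fluorophenyl ring would leave N9 largely nucleophilic. The forecaster expected the 2-fluorophenyl member to have the lower barrier, and it guessed a definite gap between the two.

Unless something else is named, an energy here is an electronic energy at ωB97M-V/def2-TZVP on geometries from B3LYP-D3(BJ)/def2-SVP in the gas phase, and a barrier is counted from the separated molecules. The blind forecast that the 2-fluorophenyl member would have the lower barrier does not hold: the barrier in electronic energy above the separated molecules at ωB97M-V/def2-TZVP//B3LYP-D3(BJ)/def2-SVP in the gas phase for the 2-fluorophenyl member, 16.6 kcal/mol, is higher than that for the trifluoroacetyl member, 13.9 kcal/mol. Put as one difference, the barrier in electronic energy above the separated molecules at ωB97M-V/def2-TZVP//B3LYP-D3(BJ)/def2-SVP in the gas phase of the 2-fluorophenyl member lies 2.7 kcal/mol above that of the trifluoroacetyl member. The blind forecast of 5.0 kcal/mol for the gap by which the 2-fluorophenyl member would lie below the other, both barriers taken in electronic energy above the separated molecules at ωB97M-V/def2-TZVP//B3LYP-D3(BJ)/def2-SVP in the gas phase, came out 7.7 kcal/mol too large.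

Now stand at the two transition states. Charges are IAO charges and bond orders are Wiberg bond orders in the IAO basis, at B3LYP-D3(BJ)/def2-SVP. The transition state is early in both members. Which bond do you ask about, with the change sitting on N9? You ask about N9-C2, the new bond at that very atom. Here N9-C2 at the transition state of the 2-fluorophenyl member, 2.37 Å, is longer than that bond at the transition state of the trifluoroacetyl member, 2.27 Å. Then take N4-C8, at the other end of the nitrogen chain: N4-C8 at the transition state of the trifluoroacetyl member, 2.10 Å, is longer than that bond at the transition state of the 2-fluorophenyl member, 2.03 Å. Compare the two bonds inside each member: N9-C2 at the transition state of the trifluoroacetyl member, 2.27 Å, is longer than N4-C8, 2.10 Å, while N4-C8 at the transition state of the 2-fluorophenyl member, 2.03 Å, is shorter than N9-C2, 2.37 Å.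

Look next at the atoms of N9-C2. The charge on N9 at the transition state of the trifluoroacetyl member, -0.26 e, is more negative than that at the transition state of the 2-fluorophenyl member, -0.23 e. On the alkyne side, the charge on C2 at the transition state of the trifluoroacetyl member, -0.09 e, is more positive than that at the transition state of the 2-fluorophenyl member, -0.15 e. The two members are about the same in the charge on N4 and the charge on C8, all at the transition state.

Where does the step end? The reaction energy in electronic energy between the separate, relaxed molecules of the two sides at ωB97M-V/def2-TZVP//B3LYP-D3(BJ)/def2-SVP in the gas phase for the 2-fluorophenyl member, -61.3 kcal/mol, is higher than that for the trifluoroacetyl member, -63.2 kcal/mol.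

And the N4-C8 distance at the transition state, does it go along with the barrier in this pair?

In this pair the lower barrier in electronic energy above the separated molecules at ωB97M-V/def2-TZVP//B3LYP-D3(BJ)/def2-SVP in the gas phase goes with the longer N4-C8 distance at the transition state.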